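Exam question: trace the reaction `[CH:7]#[N+:4][CH2-:6].COCC[C:1]#[CH:9]>>COCC[C:1]1=[CH:9][CH:7]=[N:4][CH2:6]1` along its path, from the reactant end to the product end, and state where the transition state lies and in what order the new bonds are made.

At the reactant end of the path stand two partners. One partner, `[CH:7]#[N+:4][CH2-:6]`, is a chain of three heavy atoms: C7 carries one hydrogen and is joined by a triple bond to N4, N4 is joined by a single bond to C6, and C6 is a methylene end. N4 bears a formal positive charge and C6 a formal negative charge. The other partner, `COCC[C:1]#[CH:9]`, is an alkyne: C9 carries one hydrogen, C1 carries a two-carbon chain that ends in a methoxy group, and C9-C1 is drawn as a triple bond.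

The step drawn here, read from left to right, is a 1,3-dipolar cycloaddition of a nitrile ylide to an alkyne.

Reading the drawing, two bonds must form: C7-C9 joins the terminal carbon of one partner to the hydrogen-bearing carbon of the alkyne, and C6-C1 joins the methylene end to the substituted alkyne carbon. Nothing is drawn as breaking. The drawn product `COCC[C:1]1=[CH:9][CH:7]=[N:4][CH2:6]1` holds a ring of five atoms. Going round it one meets C1, C9, C7, N4 and C6. The methoxy chain stays on C1, and C9-C1 and C7-N4 are drawn there as double bonds.

Two conventions are needed for what comes. By bond order is meant the Wiberg bond order in the IAO basis, by charge the IAO charge. Throughout, energies are given in electronic energy at B3LYP-D3(BJ)/def2-SVP in the gas phase, unless something else is named, and a barrier is counted from the complex of the two partners.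

The atoms to watch on the climb are C7 with C9 and C6 with C1.

At 25% of the stretch of the path in which the bonds change the electronic energy at B3LYP-D3(BJ)/def2-SVP in the gas phase is 11.5 kcal/mol above the complex of the two partners, with C7-C9 at 2.45 Å (bond order 0.22), C6-C1 at 2.46 Å (0.20).

Where does the transition state lie? The transition state comes at 26% of the stretch of the path in which the bonds change. The climb to that saddle point comes out as a barrier in electronic energy above the complex of the two partners at B3LYP-D3(BJ)/def2-SVP in the gas phase that comes to 11.5 kcal/mol. Beside it stands a barrier in electronic energy above the complex of the two partners at ωB97M-V/def2-TZVP//B3LYP-D3(BJ)/def2-SVP in the gas phase that comes to 13.1 kcal/mol.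

How far have C7-C9 and C6-C1 come in bond order at that saddle point? The two forming bonds have made 20% of their change in bond order at the transition state, on average: by that measure (under 40% early, over 60% late) it is early; where it lies on the way, in per cent of the stretch, is another measure. Which of the two has come further there? At the transition state, C6-C1 and C7-C9 are about equally far along.

Do C7-C9 and C6-C1 change together or one after the other over the path? Along the path C6-C1 and C7-C9 change together. At what point does each reach the middle of its change? C7-C9 reaches half of its change at 50% of the stretch of the path in which the bonds change, and C6-C1 reaches half of its change at 47% of that stretch. The path runs in one stage.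

Now the same two bonds, C7-C9 and C6-C1, toward the far side of the stretch.

At 99% of the stretch of the path in which the bonds change the electronic energy at B3LYP-D3(BJ)/def2-SVP in the gas phase is 73.1 kcal/mol below the complex of the two partners, with C7-C9 at 1.59 Å (bond order 1.04), C6-C1 at 1.63 Å (0.96). At 99% of that stretch the path is not yet at its end: the energy there lies 14.7 kcal/mol above the minimum at the product end of the path. The calculation gives a reaction energy of -87.8 kcal/mol in electronic energy between the minima at the two ends of the path at B3LYP-D3(BJ)/def2-SVP in the gas phase.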